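I begin with what the forecaster could see. It saw the drawn structures, the bonds that change, the level, the medium and the question. It saw no number of the calculation.

The step as drawn is `C[C:8]1=[N+:5]([O-:1])CCC1.C[C:3](C(F)(F)F)=[CH2:9]>>C[C@@:8]12CCC[N:5]1[O:1][C@@:3](C)(C(F)(F)F)[CH2:9]2`. The step drawn here, read from left to right, is a 1,3-dipolar cycloaddition of a nitrone to an alkene. Partner A is `C[C:8]1=[N+:5]([O-:1])CCC1`, which bears O1, N5 and C8, and partner B is `[CH2:9]=[C:3](C)C(F)(F)F`, which bears C3 and C9.

I read the drawing first. C8 sits in a five-membered ring with N5 and carries a methyl group. A double bond joins C8 to N5, and N5 carries O1. In partner B, a double bond joins C3 to C9. C3 carries a methyl and a trifluoromethyl group. C9 is a methylene end. Two bonds form: C8-C9 and O1-C3. C8-N5 drops to a single bond, and so does C9-C3. A new five-membered ring closes through N5, O1, C3, C9 and C8. That much is settled.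

Now the forecaster's reasoning. The forecaster reasoned that the trifluoromethyl group would draw electron density from the alkene. It reasoned that this would lower the unoccupied orbital of the alkene and help the nitrone add. The forecaster expected the methyl on C8 to push the other way, since C8 would become quaternary. It guessed one value for the barrier from those two pulls. The forecaster reasoned that C8-C9 would form at the open methylene end and would be the shorter bond at the saddle point. It reasoned that O1-C3 would have to reach a carbon carrying two groups and would stay clearly longer. The forecaster expected both forming bonds to be still long at that point. It concluded that the transition state would be early.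

I turn to the calculation, and I take the path itself first. How does it run? The path runs in one stage.

How high is the climb? I fix the convention: unless the sentence names something else, read every energy as electronic energy at ωB97M-V/def2-TZVP on geometries from B3LYP-D3(BJ)/def2-SVP in the gas phase and every barrier as measured from the separated molecules. At the level of the geometries I have a 7.8 kcal/mol barrier above the separated molecules, in electronic energy at B3LYP-D3(BJ)/def2-SVP in the gas phase. My working figure comes next, and the calculation gives a 13.6 kcal/mol barrier above the separated molecules, in electronic energy at ωB97M-V/def2-TZVP//B3LYP-D3(BJ)/def2-SVP in the gas phase. The blind forecast of 15.5 kcal/mol for the barrier in electronic energy above the separated molecules at ωB97M-V/def2-TZVP//B3LYP-D3(BJ)/def2-SVP in the gas phase proved 1.9 kcal/mol too high, which counts as a hit.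

For the whole step I note a -32.0 kcal/mol reaction energy between the separate, relaxed molecules of the two sides, in electronic energy at ωB97M-V/def2-TZVP//B3LYP-D3(BJ)/def2-SVP in the gas phase.

What goes into the climb? Both partners pay to change shape. The electronic distortion energy of partner A at B3LYP-D3(BJ)/def2-SVP in the gas phase, 19.3 kcal/mol, is larger than that of partner B, 13.0 kcal/mol. Against that stands an electronic interaction energy of -24.4 kcal/mol between the two distorted partners at the transition state at B3LYP-D3(BJ)/def2-SVP in the gas phase. I also check the frontier orbitals. The gap from the HOMO of partner B to the LUMO of partner A at B3LYP-D3(BJ)/def2-SVP, 7.6 eV, is larger than the gap from the HOMO of partner A to the LUMO of partner B at B3LYP-D3(BJ)/def2-SVP, 4.9 eV.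

Now the geometry of the saddle point, one new bond at a time. The optimised structure has C8-C9 at 2.12 Å at the transition state. The forecast of 2.20 Å for C8-C9 proved 0.08 Å too long, which counts as a hit.

On to the bond from oxygen. Here the structure shows O1-C3 at 2.09 Å. The forecast of 2.45 Å for O1-C3 proved 0.36 Å too long.

The ring closes with C8-C9 at 1.56 Å at the product end of the path and O1-C3 at 1.44 Å.

One convention comes before I go on: charges are IAO charges and bond orders are Wiberg bond orders in the IAO basis, at B3LYP-D3(BJ)/def2-SVP. Across the two partners, partner A has given up 0.06 e of charge at the transition state, and partner B has taken up 0.06 e of charge at the transition state.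

Now I look at the bonds themselves. The new links carry a bond order of 0.44 for C8-C9 at the transition state and a bond order of 0.35 for O1-C3. The old ones carry a bond order of 1.27 for C8-N5, a bond order of 1.44 for C9-C3 and a bond order of 1.23 for N5-O1. I put these on a scale. C8-C9 stands at 45% of its change in bond order, and O1-C3 stands at 38% of its change in bond order. On average the two forming bonds stand at 42% of their change in bond order. The calculation also yields a synchronicity of 0.91 at the transition state.

That leaves the position of the saddle point on the path. The blind forecast that the transition state would be early does not hold: the saddle point is central.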